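How high is the barrier of this step, and how far does the number differ from one level of theory to the next?

Let us begin with the drawing, because everything else hangs on it: `Clc1cccc([N:8]=[N+:6]=[N-:3])c1.C/[CH:1]=[CH:2]/[N+](=O)[O-]>>C[C@H:1]1[N:8](c2cccc(Cl)c2)[N:6]=[N:3][C@@H:2]1[N+](=O)[O-]`. In the first molecule, N8 carries a benzene ring, and that ring has a chlorine in the meta position to the azide group. N6 is the central nitrogen with the formal plus charge, and N3 is the terminal nitrogen with the formal minus charge. In the second molecule, C1 carries a methyl group and C2 carries the nitro group.

Now read across the arrow. N8-C1 forms, and N3-C2 forms. C1-C2 drops to a single bond, and so does N6-N8. A ring of five atoms closes in the product: C1, N8, N6, N3 and C2. The aryl group therefore stands on the nitrogen next to the methyl-bearing carbon, and the nitro group stands on the carbon joined to N3.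

As drawn, from left to right, this step is a 1,3-dipolar cycloaddition of an azide to an alkene.

The saddle point and the minima on both sides were optimised at B3LYP-D3(BJ)/def2-SVP, and every other level is a single point on those geometries. Two questions are open. How high is the barrier at each level? And how far does each value lie from the one at the geometry's own level?

One convention applies from here on: unless something else is named, an energy here is an electronic energy at B3LYP-D3(BJ)/def2-SVP in the gas phase and a barrier is counted from the separated molecules.

The starting value is a barrier that comes to 12.5 kcal/mol in electronic energy above the separated molecules at B3LYP-D3(BJ)/def2-SVP in the gas phase. Let us take the other levels one functional after another. The first single point yields a barrier that comes to 19.5 kcal/mol in electronic energy above the separated molecules at B3LYP/6-31G(d)//B3LYP-D3(BJ)/def2-SVP in the gas phase. The next one yields a barrier that comes to 16.3 kcal/mol in electronic energy above the separated molecules at B3LYP-D3(BJ)/def2-TZVP//B3LYP-D3(BJ)/def2-SVP in the gas phase. Turning to another functional, we meet a barrier that comes to 12.3 kcal/mol in electronic energy above the separated molecules at PBE0-D3(BJ)/def2-SVP//B3LYP-D3(BJ)/def2-SVP in the gas phase. The list continues with a barrier that comes to 16.3 kcal/mol in electronic energy above the separated molecules at ωB97X-D/def2-SVP//B3LYP-D3(BJ)/def2-SVP in the gas phase. It closes with a barrier that comes to 17.0 kcal/mol in electronic energy above the separated molecules at M06-2X/6-311+G(d,p)//B3LYP-D3(BJ)/def2-SVP in the gas phase.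

Now look at the two ends of the path, the reactants and the product. The calculation starts here from a -24.8 kcal/mol reaction energy in electronic energy between the separate, relaxed molecules of the two sides at B3LYP-D3(BJ)/def2-SVP in the gas phase. The first single point has a -17.8 kcal/mol reaction energy in electronic energy between the separate, relaxed molecules of the two sides at B3LYP/6-31G(d)//B3LYP-D3(BJ)/def2-SVP in the gas phase. The next entry is a -18.1 kcal/mol reaction energy in electronic energy between the separate, relaxed molecules of the two sides at B3LYP-D3(BJ)/def2-TZVP//B3LYP-D3(BJ)/def2-SVP in the gas phase. With the change of functional comes a -32.2 kcal/mol reaction energy in electronic energy between the separate, relaxed molecules of the two sides at PBE0-D3(BJ)/def2-SVP//B3LYP-D3(BJ)/def2-SVP in the gas phase. After that stands a -31.3 kcal/mol reaction energy in electronic energy between the separate, relaxed molecules of the two sides at ωB97X-D/def2-SVP//B3LYP-D3(BJ)/def2-SVP in the gas phase. The final entry is a -28.0 kcal/mol reaction energy in electronic energy between the separate, relaxed molecules of the two sides at M06-2X/6-311+G(d,p)//B3LYP-D3(BJ)/def2-SVP in the gas phase.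

That leaves the second question, so return to the barriers and take the levels in the same order. Set against B3LYP-D3(BJ)/def2-SVP, B3LYP/6-31G(d)//B3LYP-D3(BJ)/def2-SVP raises the barrier, counted from the separated molecules, by 7.0 kcal/mol; both barriers are in electronic energy in the gas phase. Next, set against B3LYP-D3(BJ)/def2-SVP, B3LYP-D3(BJ)/def2-TZVP//B3LYP-D3(BJ)/def2-SVP raises the barrier, counted from the separated molecules, by 3.8 kcal/mol; both barriers are in electronic energy in the gas phase. For the third level, set against B3LYP-D3(BJ)/def2-SVP, PBE0-D3(BJ)/def2-SVP//B3LYP-D3(BJ)/def2-SVP moves the barrier, counted from the separated molecules, by 0.2 kcal/mol: the two values count as about the same; both barriers are in electronic energy in the gas phase. For the fourth, set against B3LYP-D3(BJ)/def2-SVP, ωB97X-D/def2-SVP//B3LYP-D3(BJ)/def2-SVP raises the barrier, counted from the separated molecules, by 3.8 kcal/mol; both barriers are in electronic energy in the gas phase. And for the fifth, set against B3LYP-D3(BJ)/def2-SVP, M06-2X/6-311+G(d,p)//B3LYP-D3(BJ)/def2-SVP raises the barrier, counted from the separated molecules, by 4.5 kcal/mol; both barriers are in electronic energy in the gas phase.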